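How does this ring come apart into a diene and sulfur dioxide, and where along the way is the top of the climb?

Let us take it slowly and start from the drawing: `C[C@@H:1]1[C:7](c2cccc([N+](=O)[O-])c2)=[CH:8][CH2:4][S:5]1(=O)=O>>C/[CH:1]=[C:7](\c1cccc([N+](=O)[O-])c1)[CH:8]=[CH2:4].O=[S:5]=O`.

On the left stands a five-membered ring. S5 carries two oxygens and has a carbon on each side. One of these carbons, C1, bears a methyl group and one hydrogen. The other, C4, is a methylene group with two hydrogens and nothing else on it. Next to C1 sits C7, which carries a phenyl ring with a nitro group on it. C7 is joined by a double bond to C8, which bears one hydrogen and links on to C4. On the right stand two molecules: sulfur dioxide, and an open chain running C1, C7, C8, C4, with the methyl group still on C1, the nitrophenyl group still on C7, and C4 now a methylene end.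

The step drawn here, read from left to right, is a cheletropic loss of sulfur dioxide from a 3-sulfolene to a diene.

Now compare the two sides and read off the changes. C1-S5 breaks and C4-S5 breaks, and the sulfur leaves with both of its oxygens. C1-C7 rises to a double bond, C8-C4 rises to a double bond, and C7-C8 drops to a single bond.

That leaves three open questions. How high is the climb? Where on the path does the transition state lie? And do the two carbon-sulfur bonds go together or one after the other?

We need two conventions to follow the path. Unless something else is named, an energy here is an electronic energy at B3LYP-D3(BJ)/def2-SVP in the gas phase, and a barrier is counted from the minimum at the reactant end of the path. Bond orders are Wiberg bond orders in the IAO basis.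

Keep your eye on the two bonds to sulfur, the pair that must break. At 26% of the stretch of the path in which the bonds change the electronic energy at B3LYP-D3(BJ)/def2-SVP in the gas phase is 12.4 kcal/mol above the minimum at the reactant end of the path, with C1-S5 at 1.98 Å (bond order 0.62), C4-S5 at 2.03 Å (0.60).

The next place to look is the top of the climb. The transition state lies at 50% of the stretch of the path in which the bonds change, and judged by how far the bond changes have come, the transition state is central. At that top the calculation finds a barrier in electronic energy above the minimum at the reactant end of the path at B3LYP-D3(BJ)/def2-SVP in the gas phase that comes to 19.3 kcal/mol. Beside it stands a barrier in electronic energy above the minimum at the reactant end of the path at ωB97M-V/def2-TZVP//B3LYP-D3(BJ)/def2-SVP in the gas phase that comes to 32.3 kcal/mol.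

What about the pair of bonds to sulfur, taken one at a time? Along the path the bonds change in one stage. C1-S5 reaches half of its change at 51% of the stretch of the path in which the bonds change, and C4-S5 reaches half of its change at 45% of that stretch.

Past the top, the same two bonds to sulfur are again the place to look, with the sulfur dioxide unit on its way out of the ring. At 76% of the stretch of the path in which the bonds change the electronic energy at B3LYP-D3(BJ)/def2-SVP in the gas phase is 13.6 kcal/mol above the minimum at the reactant end of the path, with C1-S5 at 2.51 Å (bond order 0.16), C4-S5 at 2.70 Å (0.10).

The point at 76% of that stretch is not the path's end: its energy stands 12.3 kcal/mol above the minimum at the product end of the path. The step as a whole comes with a reaction energy of 1.3 kcal/mol in electronic energy between the minima at the two ends of the path at B3LYP-D3(BJ)/def2-SVP in the gas phase. With the geometries unchanged, a better level, ωB97M-V/def2-TZVP, gives this step a reaction energy of +14.1 kcal/mol.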